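Start at the reactant end, where every bond is still as drawn, and ask only what the drawing allows. The reactant is `CC(C)C/[CH:6]=[CH:2]/[O:9][CH2:1][CH:3]=[CH2:8]`. O9 links two unsaturated arms. On one side it is bonded to C2, which is doubly bonded to C6, and C6 carries the isobutyl chain. On the other side it is bonded to the methylene C1, which is joined to C3, and C3 is doubly bonded to the terminal C8. The product is `CC(C)C[C@@H:6]([CH2:8][CH:3]=[CH2:1])[CH:2]=[O:9]`, an aldehyde with an allyl group on C6.

What has to happen to get from one drawing to the other? C6-C8 forms. O9-C1 breaks. C2-O9 rises to a double bond. C1-C3 rises to a double bond. C6-C2 drops to a single bond. C3-C8 drops to a single bond. The six reacting atoms form a ring of six at the transition state, and the computed shape of that ring is a boat.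

The drawings leave several things open. Do the two sigma bonds change together or one after the other? Where on the path does the top of the energy lie? How high is it? Each of these needs a number, and each number needs a convention. On bond orders and charges, the charges are IAO charges and the bond orders are of Wiberg's kind, in the IAO basis. For the energies, barriers are counted from the minimum at the reactant end of the path; unless something else is named they are given in electronic energy, in the gas phase, at B3LYP-D3(BJ)/def2-SVP.

The place to look on the reactant side of the path is the pair of atoms C6 and C8, unbonded in the reactant drawing, and the ether bond O9-C1 opposite them in the ring. How long is each, and what bond order does each carry? In the calculation, 25% into the stretch of the path in which the bonds change, the electronic energy at B3LYP-D3(BJ)/def2-SVP in the gas phase stands at 28.0 kcal/mol above the minimum at the reactant end of the path; C6-C8 is 2.56 Å long (bond order 0.14), O9-C1 is 1.81 Å long (0.60).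

That is one point only, and a sceptic wants the sequence stated for the whole path. As for the sequence, along the path O9-C1 changes before C6-C8.

Where does the top lie? According to the computed path, the transition state lies at 39% of the stretch of the path in which the bonds change.

How high is it? The saddle point stands for a barrier of 30.3 kcal/mol in electronic energy above the minimum at the reactant end of the path at B3LYP-D3(BJ)/def2-SVP in the gas phase. One functional is one opinion, and a second was asked on the same geometry; it returns a barrier of 36.4 kcal/mol in electronic energy above the minimum at the reactant end of the path at ωB97M-V/def2-TZVP//B3LYP-D3(BJ)/def2-SVP in the gas phase.

What remains is the product end. There the thing to inspect is the same pair of contacts: the distance between C6 and C8, which the product drawing shows as a single bond, and the distance between O9 and C1, which the product drawing shows as unbonded. The energy at that place is also worth asking for. Close to the product end, 97% into the stretch of the path in which the bonds change, the electronic energy at B3LYP-D3(BJ)/def2-SVP in the gas phase stands at 4.0 kcal/mol above the minimum at the reactant end of the path; C6-C8 is 1.72 Å long (bond order 0.88), O9-C1 is 2.51 Å long (0.02).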